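Student: What exactly changes between the two sides of this step, atom by atom?

Tutor: Begin with the drawing: `Brc1ccc[n:2]c1.C[C:3](=[O:5])[O:9][OH:1]>>Brc1ccc[n+:2]([O-:1])c1.C[C:3]([OH:5])=[O:9]`. The step drawn here, read from left to right, is an oxidation of a pyridine at nitrogen to its N-oxide by a peracid.

The ring nitrogen N2 carries no substituent, and each of its two carbon neighbours in the ring carries a hydrogen. Bromine stands on the next carbon along from one of those neighbours, with one ring carbon between it and N2. That molecule is a bromopyridine, a six-membered ring with one nitrogen in it. Its partner is peracetic acid: O1 carries H1 and is bonded to O9, and O9 is bonded to C3, which bears a methyl group and O5.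

On the product side stand two molecules. One is the N-oxide of the bromopyridine, with a formal positive charge on N2 and a formal negative charge on O1. The other is acetic acid, with the former H1 on O5.

O1 passes from O9 to N2: the O1-O9 bond breaks and N2-O1 forms. H1 passes from O1 to O5: O1-H1 breaks and the H1-O5 bond forms. At C3, the O9-C3 bond rises to a double bond and C3-O5 drops to a single bond.

The energies are electronic, in the gas phase; by reaction energy is meant the difference between the separate, relaxed molecules of the two sides; the geometries come from B3LYP-D3(BJ)/def2-SVP and stay the same at both levels. At B3LYP-D3(BJ)/def2-SVP this step's reaction energy is -24.5 kcal/mol; at ωB97M-V/def2-TZVP it is -20.4 kcal/mol; the shift is +4.1 kcal/mol. For this class (58 counted steps), the median shift is +4.1 kcal/mol and eight of ten fall between +3.8 kcal/mol and +5.0 kcal/mol; among those counted, this step lies inside that span. With a further step of this class in hand, the reaction energy at ωB97M-V/def2-TZVP is estimated as the one at B3LYP-D3(BJ)/def2-SVP plus 4.1 kcal/mol, usually to within 0.9 kcal/mol, that span's farthest reach from its median; that margin is on the change of level alone. Worked on this step, -24.5 kcal/mol plus 4.1 kcal/mol makes -20.4 kcal/mol: the value at ωB97M-V/def2-TZVP, to the tenth.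

How often such an estimate holds was counted on some computed cases of the class; for further cases it may hold less often.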